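Let us put the reaction on the board: `CC(=O)OCC[C@@H:5]1[C@@H]2CC[C@@H](C2)C1(C)C.O=C1c2ccccc2C(=O)[N:3]1[O:2]>>CC(=O)OCC[C:5]1[C@@H]2CC[C@@H](C2)C1(C)C.O=C1c2ccccc2C(=O)[N:3]1[OH:2]`.

We begin with C5 in the substrate. It carries H5 and belongs to a bridged bicyclic ring. Its three carbon neighbours are a bridgehead carbon, the ring carbon with the two methyl groups, and the first methylene of a two-carbon side chain that ends in the acetate ester. On the other partner, O2 is the radical oxygen. It is bonded to N3, and N3 stands between the two carbonyl groups of a five-membered imide ring fused to a benzene ring.

The drawing shows a hydrogen atom transfer to the phthalimide N-oxyl radical.

Reading the drawing, C5-H5 breaks and H5-O2 forms. In the products, C5 is the radical centre and O2 bears the former H5 as a hydroxyl group. The N3-O2 bond is drawn single on both sides. Three questions are open on the board. How far is H5 from C5 and from O2 at the saddle point? What happens to the length of N3-O2? And what is the barrier?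

We take the transition state next, with H5 standing between C5 and O2. The computed structure shows an H5-O2 length of 1.25 Å and C5-H5 at 1.32 Å at the saddle point. Beside these we set a C5-H5 distance of 1.10 Å at the start of the path and an H5-O2 distance of 0.98 Å at the product end.

What of N3-O2, the bond drawn single on both sides? The computed structures give N3-O2 of length 1.25 Å in the path's first minimum, an N3-O2 distance of 1.32 Å in the transition structure and an N3-O2 distance of 1.36 Å at the product end of the path.

Now for the energies: the measure is gas-phase free energy (1 atm, 298 K, low modes after Grimme), from the partners' complex. Both energies and geometries were produced by a neural network potential named OrbMol v2. The potential was built to copy ωB97M-V with def2-TZVPD. A small network taught on related steps at the potential's target DFT level corrected each electronic energy.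

How high is the climb to the transition state? The calculation arrives at a barrier of 19.5 kcal/mol. And where does the step finish? It closes with a reaction energy that comes to 12.2 kcal/mol from start to end of the path, the products lying together as one complex. The barrier counts from one conformer and arrangement of the partners, and a lower one is not ruled out. Thermal terms come from the potential without the correction.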